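Two bonds have to be made in `C1CC1[C:8]([CH:5]=[CH2:6])=[CH2:4].CCOC(=O)[C:1]#[CH:3]>>CCOC(=O)[C:1]1=[CH:3][CH2:6][CH:5]=[C:8](C2CC2)[CH2:4]1`: C6-C3 and C4-C1. C4 and C6 are the two methylene ends of the diene `[CH2:6]=[CH:5][C:8](=[CH2:4])C1CC1`, and the cyclopropyl ring is attached to C8. C1 bears the ester group of the alkyne `[CH:3]#[C:1]C(=O)OCC`, and C3 bears a hydrogen. The bonds inside the two molecules shift along with these new links. C5-C8 rises to a double bond. C6-C5 drops to a single bond. C8-C4 drops to a single bond. C3-C1 drops from a triple to a double bond. The product `CCOC(=O)C1=CCC=C(C2CC2)C1` holds a ring of six carbon atoms. The step drawn here, read from left to right, is a Diels-Alder reaction with an alkyne as the dienophile. Turning an acyl group about its bond to the alkyne carbon can give more than one saddle point, and only one of them is given here, so its barrier is not shown to be the lowest; in a check of twelve reactions of ester and ketone alkynes (b3lyp-d3bj with def2-svp, three starts each, one group turned) two or three were found, the next about as high as the lowest on ten.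

Questions remain. How high is the saddle point between these two ends? From which starting point is that height counted? What becomes of the number when the same structures are taken through other levels of theory? And where does the step lead in energy?

A first number needs a convention: here the level is ωB97M-V/def2-TZVP//B3LYP-D3(BJ)/def2-SVP in the gas phase, energies are told in electronic energy and a barrier is measured from the separated molecules, save where something else is named. The calculation puts a 17.5 kcal/mol barrier in electronic energy above the separated molecules at ωB97M-V/def2-TZVP//B3LYP-D3(BJ)/def2-SVP in the gas phase on this step. The separated molecules are one starting point of the count. The two partners can also form a complex, a minimum at the reactant end of the path, and that complex is a second starting point. From there the same saddle point carries a 19.8 kcal/mol barrier in electronic energy above the complex of the two partners at ωB97M-V/def2-TZVP//B3LYP-D3(BJ)/def2-SVP in the gas phase. How far apart do these two zeros stand on the geometry's own level? Counted from the complex of the two partners the barrier in electronic energy at B3LYP-D3(BJ)/def2-SVP in the gas phase is 4.1 kcal/mol higher than counted from the separated molecules. Keep basis-set superposition in mind: with a double-zeta basis, partners that sit close use each other's basis functions, so the complex and the saddle point both come out a few kcal/mol too low relative to the separated molecules.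

The next variable is the method by which the energy of each fixed structure is evaluated. Level after level on the same structures (the saddle point and the minima on both sides, from B3LYP-D3(BJ)/def2-SVP), the barrier in electronic energy above the separated molecules in the gas phase reads 9.9 kcal/mol at B3LYP-D3(BJ)/def2-SVP, 18.8 kcal/mol at B3LYP/6-31G(d), 13.8 kcal/mol at B3LYP-D3(BJ)/def2-TZVP, 17.4 kcal/mol at M06-2X/def2-TZVP and 17.5 kcal/mol at ωB97M-V/def2-TZVP. Each reading can also be told as a shift. Taking the comparisons one at a time, set against B3LYP-D3(BJ)/def2-SVP, B3LYP/6-31G(d)//B3LYP-D3(BJ)/def2-SVP raises the barrier, counted from the separated molecules, by 8.9 kcal/mol; both barriers are in electronic energy in the gas phase. A second comparison runs on the same footing: set against B3LYP-D3(BJ)/def2-SVP, B3LYP-D3(BJ)/def2-TZVP//B3LYP-D3(BJ)/def2-SVP raises the barrier, counted from the separated molecules, by 3.9 kcal/mol; both barriers are in electronic energy in the gas phase. A third completes the set: set against B3LYP-D3(BJ)/def2-SVP, M06-2X/def2-TZVP//B3LYP-D3(BJ)/def2-SVP raises the barrier, counted from the separated molecules, by 7.5 kcal/mol; both barriers are in electronic energy in the gas phase.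

The surrounding medium is the last thing varied, with two solvents in two continuum models each. In the first pairing, the barrier, counted from the separated molecules, moves by 0.4 kcal/mol on the way from the gas phase into a conductor-like polarizable continuum model of acetonitrile, at B3LYP-D3(BJ)/def2-SVP, in electronic energy: the two values count as about the same. In the second, the barrier, counted from the separated molecules, moves by 0.2 kcal/mol on the way from the gas phase into the SMD (solvation model based on density) continuum model of acetonitrile, at B3LYP-D3(BJ)/def2-SVP, in electronic energy: the two values count as about the same. In the third, the barrier, counted from the separated molecules, moves by 0.3 kcal/mol on the way from the gas phase into a conductor-like polarizable continuum model of toluene, at B3LYP-D3(BJ)/def2-SVP, in electronic energy: the two values count as about the same. In the fourth, the barrier, counted from the separated molecules, moves by 0.2 kcal/mol on the way from the gas phase into the SMD (solvation model based on density) continuum model of toluene, at B3LYP-D3(BJ)/def2-SVP, in electronic energy: the two values count as about the same.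

The last question is where the step leads. The calculation finds a reaction energy of -69.2 kcal/mol in electronic energy between the minima at the two ends of the path at ωB97M-V/def2-TZVP//B3LYP-D3(BJ)/def2-SVP in the gas phase. The step has a reaction energy of -70.6 kcal/mol in electronic energy between the minima at the two ends of the path at B3LYP-D3(BJ)/def2-SVP in the gas phase.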